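The bonds to be made in `[BH3-:9][NH3+:7].C[C:1](C)=[N:5]c1ccccc1Cl>>[BH2:9][NH2:7].C[CH:1](C)[NH:5]c1ccccc1Cl` are H7-N5 and H9-C1, and the bonds to be broken are H7-N7 and B9-H9. The step drawn here, read from left to right, is a transfer of two hydrogens from an amine borane to an imine. On the left stands `[BH3-:9][NH3+:7]`, in which B9 and N7 are joined, B9 carries a formal negative charge and N7 a formal positive charge. H9 is one of the three hydrogens on B9, and H7 is one of the three hydrogens on N7. Its partner is the imine `C[C:1](C)=[N:5]c1ccccc1Cl`, in which C1 carries two methyl groups and a double bond to N5, while N5 carries a benzene ring with a chlorine atom on the ring carbon beside the point of attachment. Read from the drawing, H7 has to pass from N7 to N5 and H9 from B9 to C1, so each hydrogen changes partner, and C1-N5 drops to a single bond. The two products are `[BH2:9][NH2:7]`, which keeps B9 and N7 joined, and `C[CH:1](C)[NH:5]c1ccccc1Cl`, in which C1 carries the former H9 and N5 carries the former H7; the formal charges on B9 and N7 are gone. Open at this stage are the place of the transition state on the path, the height of the barrier and the order in which the four bonds change.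

As a convention, unless something else is named, an energy here is an electronic energy at B3LYP-D3(BJ)/def2-SVP in the gas phase, and a barrier is counted from the complex of the two partners. Also, the charges are IAO charges and the bond orders are of Wiberg's kind, in the IAO basis. Where on the path does the transition state lie? The transition state comes at 35% of the stretch of the path in which the bonds change. The four bonds to look at there are H7-N5, H9-C1, H7-N7 and B9-H9: 35% into the stretch of the path in which the bonds change, the electronic energy at B3LYP-D3(BJ)/def2-SVP in the gas phase stands at 21.2 kcal/mol above the complex of the two partners; H7-N5 is 1.37 Å long (bond order 0.38), H9-C1 is 1.46 Å long (0.38), H7-N7 is 1.22 Å long (0.52), B9-H9 is 1.37 Å long (0.55). How high is the barrier? The calculation gives a 21.2 kcal/mol barrier in electronic energy above the complex of the two partners at B3LYP-D3(BJ)/def2-SVP in the gas phase, and beside it stands a 25.5 kcal/mol barrier in electronic energy above the complex of the two partners at ωB97M-V/def2-TZVP//B3LYP-D3(BJ)/def2-SVP in the gas phase. How far have the four bonds come at the transition state? The four forming and breaking bonds have made 39% of their change in bond order at the transition state, on average: by that measure (under 40% early, over 60% late) it is early; where it lies on the way, in per cent of the stretch, is another measure. Do H7-N5, H9-C1, H7-N7 and B9-H9 change together or one after the other? Along the path H7-N5 and H7-N7 change together. H7-N5 reaches half of its change at 39% of the stretch of the path in which the bonds change, and H7-N7 reaches half of its change at 39% of that stretch. For the other two bonds, H9-C1 reaches half of its change at 39% of that stretch, and B9-H9 reaches half of its change at 38% of that stretch.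

The two bonds to look at next are H7-N7 and B9-H9: 76% into the stretch of the path in which the bonds change, the electronic energy at B3LYP-D3(BJ)/def2-SVP in the gas phase stands at 2.9 kcal/mol below the complex of the two partners; H7-N5 is 1.02 Å long (bond order 0.83), H9-C1 is 1.12 Å long (0.82), H7-N7 is 1.87 Å long (0.07), B9-H9 is 1.76 Å long (0.11). The point at 76% of that stretch is not the path's end: its energy stands 13.2 kcal/mol above the minimum at the product end of the path. The step carries a -16.1 kcal/mol reaction energy in electronic energy between the minima at the two ends of the path at B3LYP-D3(BJ)/def2-SVP in the gas phase.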